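`C=C[C:6]#[N+:2][O-:3].O=C[C:9](Cl)=[CH2:1]`

Five atoms make up the ring in which everything happens: C6, N2 and O3 from one molecule, C1 and C9 from the other. The three-atom partner is `C=C[C:6]#[N+:2][O-:3]`, where C6 carries a vinyl group, N2 bears the formal positive charge and O3 the negative one. The two-atom partner is `O=C[C:9](Cl)=[CH2:1]`, where C9 holds both the chlorine and the aldehyde group and C1 is the methylene end. The product is `C=C[C:6]1=[N:2][O:3][CH2:1][C@@:9]1(Cl)C=O`.

Reading the drawings, C6-C9 forms and O3-C1 forms. The triple bond C6-N2 drops to a double bond, and C9-C1 drops to a single bond. That is all the structures can tell. What has to be known beyond that? How high is the climb? Where on the path does the transition state lie? Do the two new bonds change together or one after the other?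

An answer to any of these needs conventions, and a sceptic wants them stated once. On energies: unless something else is named, an energy here is an electronic energy at B3LYP-D3(BJ)/def2-SVP in the gas phase, and a barrier is counted from the complex of the two partners. On the electronic bookkeeping: charges are IAO charges and bond orders are Wiberg bond orders in the IAO basis.

Start at the reactant end and look at the two gaps that are to be closed, carbon to carbon and oxygen to carbon. In the calculation, at 3% of the stretch of the path in which the bonds change the electronic energy at B3LYP-D3(BJ)/def2-SVP in the gas phase is 7.3 kcal/mol above the complex of the two partners, with C6-C9 at 2.64 Å (bond order 0.04), O3-C1 at 2.45 Å (0.08).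

The next thing to ask is where the top of the profile stands. By the computed path, the transition state comes at 42% of the stretch of the path in which the bonds change. What does the molecule look like at that place? The two distances and their bond orders are the things to inspect again. In the optimised structure, at 42% of the stretch of the path in which the bonds change the electronic energy at B3LYP-D3(BJ)/def2-SVP in the gas phase is 16.3 kcal/mol above the complex of the two partners, with C6-C9 at 2.22 Å (bond order 0.28), O3-C1 at 2.10 Å (0.33). As a verdict on its position, judged by how far the bond changes have come, the transition state is early.

How much weight can one energy carry? The top of this path corresponds to a barrier in electronic energy above the complex of the two partners at B3LYP-D3(BJ)/def2-SVP in the gas phase that comes to 16.3 kcal/mol. A second functional on the same geometries returns a barrier in electronic energy above the complex of the two partners at ωB97M-V/def2-TZVP//B3LYP-D3(BJ)/def2-SVP in the gas phase that comes to 18.0 kcal/mol.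

Now the question of sequence. One new bond joins two carbons, the other joins oxygen to the methylene carbon, and the drawings cannot say how they are timed. The midpoint of each change is the quantity to look for. For the carbon-carbon bond, C6-C9 reaches half of its change at 57% of the stretch of the path in which the bonds change. For the oxygen-carbon bond, O3-C1 reaches half of its change at 54% of that stretch. On their timing the calculation's own judgement is that along the path O3-C1 and C6-C9 change together. Is there any pause on the way? On that point, the path runs in one stage.

What remains is the product end, where the two contacts are again the things to inspect, along with the energy: at 97% of the stretch of the path in which the bonds change the electronic energy at B3LYP-D3(BJ)/def2-SVP in the gas phase is 19.9 kcal/mol below the complex of the two partners, with C6-C9 at 1.63 Å (bond order 0.89), O3-C1 at 1.55 Å (0.87).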